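`C[C@:8]1([CH:6]=O)[CH:3]=[CH:2][CH:9]=[C:7]1c1cccnc1>>C[C:8]1=[C:7](c2cccnc2)[CH:9]=[CH:2][C@@H:3]1[CH:6]=O`

`C[C@@:8]1([CH:6]=O)[CH:3]=[CH:2][CH:9]=[C:7]1C1CCCC1>>C[C:8]1=[C:7](C2CCCC2)[CH:9]=[CH:2][C@H:3]1[CH:6]=O`

Taken from left to right as drawn, the one reaction is a [1,5]-sigmatropic shift of an acyl group around a cyclopentadiene ring and so is the other.

Both members have the same core: a five-membered carbon ring of C8, C3, C2, C9 and C7 in that order, with a methyl group and a formyl group, whose carbon is C6, on C8. On the left-hand side of each reaction, C8 is the one saturated ring carbon, and the ring has double bonds between C3 and C2 and between C9 and C7. The right-hand side of each is an isomer of its left-hand side: C8 bears the methyl group alone, and the formyl group stands on C3, which also bears a hydrogen. The C6-C3 bond forms and the C6-C8 bond breaks. In the ring, C8-C7 rises to a double bond. C2-C9 rises to a double bond. C3-C2 drops to a single bond. C9-C7 drops to a single bond. The one group that is changed is the substituent on C7: a 3-pyridyl ring in the 3-pyridyl member, a saturated cyclopentyl ring in the cyclopentyl member. On both sides it stands on C7, an atom of two ring bonds that change, and next to C8, which holds C6 on the left-hand side. C7 lies two bonds from C3, which holds C6 on the right-hand side.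

The four reaction energies are electronic energies, computed for the gas phase; two reaction energies within 1.0 kcal/mol of each other are too close to call; otherwise the more negative one is named as the lower; reactants and products keep the structures optimised at B3LYP-D3(BJ)/def2-SVP, at whichever level their energy is computed; a reaction energy is, for both members, the difference between the reactant and the product, each at its lowest located minimum, left-hand side subtracted from right-hand side.

The 3-pyridyl member has a reaction energy of 1.3 kcal/mol at B3LYP-D3(BJ)/def2-SVP, the cyclopentyl member one of 0.1 kcal/mol; the two differ by 1.2 kcal/mol, with the cyclopentyl member the lower.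

Taken at B3LYP-D3(BJ)/def2-TZVP, the reaction energy is 0.4 kcal/mol in the 3-pyridyl member's case and -1.1 kcal/mol in the cyclopentyl member's: the cyclopentyl member is lower in reaction energy by 1.5 kcal/mol.

The difference, the cyclopentyl member's reaction energy less the 3-pyridyl member's, is itself a reaction energy: that of a formal exchange, the cyclopentyl member's reaction run forwards and the 3-pyridyl member's run backwards.

Putting B3LYP-D3(BJ)/def2-TZVP in place of B3LYP-D3(BJ)/def2-SVP shifts the 3-pyridyl member's reaction energy by -0.9 kcal/mol and the cyclopentyl member's by -1.2 kcal/mol: the difference goes from -1.2 kcal/mol to -1.5 kcal/mol, a change of 0.3 kcal/mol.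

The count for this class covers 155 pairs built from 129 reactions: this change of level shifts a reaction energy by 0.5 kcal/mol and the difference within a pair by 0.2 kcal/mol, median sizes; in eight pairs out of ten the difference changes by at most 0.5 kcal/mol; ranking is possible at B3LYP-D3(BJ)/def2-SVP for 78 pairs: at B3LYP-D3(BJ)/def2-TZVP the ranking comes out the same in 73, opposite in none, too close to call in 5; that count includes this pair.

For one more pair from the class, carry the difference at B3LYP-D3(BJ)/def2-SVP over unchanged; eight times out of ten the difference at B3LYP-D3(BJ)/def2-TZVP lies within 0.5 kcal/mol of that; of the 78 ranked pairs the ranking survives in 73; for a single reaction energy the median shift is 0.5 kcal/mol, two times the difference's 0.2 kcal/mol or more; agreement between the two settings is counted; the accuracy of either level is a separate matter.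

Held against that rule, this pair's difference changes by 0.3 kcal/mol, within the rule's 0.5 kcal/mol; the ranking is the same both times: the cyclopentyl member lies lower at B3LYP-D3(BJ)/def2-SVP and at B3LYP-D3(BJ)/def2-TZVP.

How often such an estimate holds was counted on some computed cases of the class; for further cases it may hold less often.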